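What happens in this step, `[H]/N=[C:9](/[CH:3]=O)[C:6](N)=[O:5]>>N=[C:9]=[C:6](N)[O:5][CH:3]=O`, and how high is its barrier?

The bonds change in a ring of four atoms at the saddle point: C3, C9, C6 and O5. The steps classed with this one are steps that start from one molecule, taken from two public data sets and computed anew; they share one pattern of bonds with it: a carbon-oxygen bond forms, a carbon-carbon bond breaks, a carbon-carbon single bond becomes a double bond and a carbon-oxygen double bond becomes a single bond. In the steps of one class the same bonds change and the same ones share an atom; the members have at most 10 non-hydrogen atoms.

Take the reactant piece by piece. It is one open-chain molecule with three carbons in a row: C3, C9 and C6. C3 is a formyl carbon, bearing one hydrogen and a doubly bonded oxygen. C9, the middle carbon, is an imine carbon: it carries a doubly bonded nitrogen, and that nitrogen bears one hydrogen. C6 is an amide carbon, bearing an amino group and the doubly bonded oxygen O5. As drawn, O5 and C3 are three bonds apart, linked through C6 and C9.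

In this step, C3-O5 forms and C9-C3 breaks. C6-C9 rises to a double bond, and C6-O5 drops to a single bond. The product is a ketenimine and a formate ester in one molecule: C9 now bears two double bonds, one to the imine nitrogen and one to C6, while O5 now bridges C6 and the formyl carbon C3. C6 now bears the amino group, O5 and its double bond to C9.

The two barriers are taken from the minimum at the reactant end of the path; one level serves throughout, B3LYP-D3(BJ)/def2-SVP in the gas phase, for geometries and harmonic frequencies too; in this class one molecule passes through the saddle point. Zero-point energy is what a molecule's vibrations keep at absolute zero; a barrier takes in its change from starting point to saddle point. This step has an electronic barrier of 63.5 kcal/mol; with zero-point energy it stands at 61.5 kcal/mol: a correction of -2.0 kcal/mol. The class is counted over 244 steps: their median correction is -2.4 kcal/mol, and four in five of them fall between -3.3 kcal/mol and -1.3 kcal/mol; the step told here lies inside that range. To estimate a further step of this class, take 2.4 kcal/mol off its electronic barrier and expect to be within 1.1 kcal/mol, as for at least four in five counted steps. Tried on this step: 63.5 kcal/mol with 2.4 kcal/mol taken off comes to 61.1 kcal/mol; the calculation gives 61.5 kcal/mol: 0.4 kcal/mol off, inside the margin.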